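`C[S@:7](=O)[O:2][CH2:9][C:1](c1ccncc1)=[CH2:3]`

The ring in which the bonds change at the saddle point consists of the five reacting atoms S7, O2, C9, C1 and C3 of the reaction `C[S@:7](=O)[O:2][CH2:9][C:1](c1ccncc1)=[CH2:3]>>C[S:7](=O)([CH2:3][C:1](c1ccncc1)=[CH2:9])=[O:2]`. The step drawn here, read from left to right, is a [2,3] rearrangement of an allyl sulfinate to an allyl sulfone. The reactant carries on S7 a methyl group, one doubly bonded oxygen atom and the single-bonded O2, and S7 is drawn as a stereocentre. O2 links S7 to the methylene carbon C9. C9 is bonded to C1, which bears a pyridyl ring and is joined to the terminal methylene carbon C3 through a double bond. The new bond C3-S7 forms between this terminal carbon and the sulfur atom. C9-O2 breaks. C3-C1 drops to a single bond, C1-C9 rises to a double bond, and O2-S7 rises to a double bond. In the product, S7 bears the methyl group, two doubly bonded oxygen atoms and the methylene carbon C3, and C9 is the terminal methylene carbon of the alkene. The two barriers told here count from the reactant at its lowest located minimum; in this class one molecule passes through the saddle point; all at B3LYP-D3(BJ)/def2-SVP in the gas phase, the geometries and harmonic frequencies too. A barrier with zero-point energy is the electronic barrier plus the change in the energy that vibrations retain at absolute zero. This step has an electronic barrier of 36.4 kcal/mol; with zero-point energy it stands at 35.1 kcal/mol: a correction of -1.3 kcal/mol. The corrections of 98 counted steps of the class have a median of -1.2 kcal/mol; four fifths lie from -1.5 kcal/mol to -0.9 kcal/mol; the step told here lies inside that range. On a further step of the class take 1.2 kcal/mol off the electronic barrier and keep a margin of 0.3 kcal/mol: that held in at least four of five counted steps. For this step the median correction gives 35.2 kcal/mol, the computed barrier 35.1 kcal/mol: a gap of 0.1 kcal/mol, inside the margin.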